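The bonds to account for in `FC(F)[C:1]#[N+:4][S-:2].CO[C@H](C)[CH:6]=[O:7]>>CO[C@H](C)[C@H:6]1[C:1](C(F)F)=[N:4][S:2][O:7]1` are C1-C6 and S2-O7, which form, while nothing drawn breaks outright. C6-O7 drops to a single bond, and C1-N4, drawn triple on the left, is drawn double on the right. C1 carries a difluoromethyl group; C6 carries a hydrogen and a carbon with a methoxy group and a methyl group. The product holds a five-membered ring of carbon, carbon, nitrogen, sulfur and oxygen. The step drawn here, read from left to right, is a 1,3-dipolar cycloaddition of a nitrile sulfide to a carbonyl group. This way round is computed here as a rival to the other one; whether partners of these two kinds take it in an experiment is not said here. Partner A is `FC(F)[C:1]#[N+:4][S-:2]`, which bears C1, S2 and N4, and partner B is `CO[C@H](C)[CH:6]=[O:7]`, which bears C6 and O7.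

A sceptic wants four things settled before accepting this drawing: where the atoms stand at the saddle point, how far each bond has changed there, which way charge moves, and what the whole passage costs. How close have the reacting atoms come? The optimised structure has C1-C6 at 1.98 Å and S2-O7 at 2.47 Å at the transition state. For comparison, the closed ring has a C1-C6 distance of 1.53 Å at the product end of the path and an S2-O7 distance of 1.73 Å.

Distances alone leave the bonding open. How far has each bond changed? By bond order is meant the Wiberg bond order in the IAO basis, by charge the IAO charge, at B3LYP-D3(BJ)/def2-SVP. C1-C6 has covered 45% of the way to its product bond order at the transition state, and S2-O7 has covered 32% of the way to its product bond order. The two drawn multiple bonds need checking too: the same structure has a C1-N4 bond order of 2.03 and a C6-O7 bond order of 1.54. On average the two forming bonds stand at 38% of their change in bond order, and this is an early transition state. Is there an intermediate along the way? Along the path the bonds change in one stage.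

Which partner supplies electrons? The frontier orbitals come next: the gap from the HOMO of partner A to the LUMO of partner B at B3LYP-D3(BJ)/def2-SVP, 5.7 eV, and the gap from the HOMO of partner B to the LUMO of partner A at B3LYP-D3(BJ)/def2-SVP, 5.6 eV, are about the same. Charge gives the direct count: partner A has given up 0.19 e of charge at the transition state, and partner B has taken up 0.19 e of charge at the transition state.

Now the price. What follows is electronic energy at ωB97M-V/def2-TZVP on geometries from B3LYP-D3(BJ)/def2-SVP in the gas phase wherever nothing else is named, with each barrier counted from the separated molecules. What does it take to bend each partner into shape? The electronic distortion energy of partner A at B3LYP-D3(BJ)/def2-SVP in the gas phase, 19.7 kcal/mol, is larger than that of partner B, 10.6 kcal/mol. The answering term is an electronic interaction energy of -25.0 kcal/mol between the two distorted partners at the transition state at B3LYP-D3(BJ)/def2-SVP in the gas phase. How high is the pass itself? The climb comes out as a barrier of 10.2 kcal/mol in electronic energy above the separated molecules at ωB97M-V/def2-TZVP//B3LYP-D3(BJ)/def2-SVP in the gas phase. And where does the step end? It closes with a reaction energy in electronic energy between the separate, relaxed molecules of the two sides at ωB97M-V/def2-TZVP//B3LYP-D3(BJ)/def2-SVP in the gas phase that comes to -37.1 kcal/mol.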